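`C=C/[CH:7]=[CH:8]\[CH:5]=[CH:6]/[CH2:1]OC(C)(C)C>>C=C[CH2:7]/[CH:8]=[CH:5]\[CH:6]=[CH:1]\OC(C)(C)C`

`C=C/[CH:7]=[CH:8]\[CH:5]=[CH:6]/[CH2:1]c1ccoc1>>C=C[CH2:7]/[CH:8]=[CH:5]\[CH:6]=[CH:1]\c1ccoc1`

The two reactions drawn here belong to one class: read from left to right, each is a [1,5]-sigmatropic hydrogen shift.

One group on C1 is the single change between the tert-butoxy member and the 3-furyl member. In the tert-butoxy member, that group is bound to C1 through an oxygen, and this oxygen carries a carbon with three methyl groups. In the 3-furyl member, it is a furan ring of four carbons and one oxygen, bound to C1 through a ring carbon that has no bond to the ring oxygen. The rest of each reactant is the same open chain of seven carbons: a vinyl group on C7, double bonds at C8-C7 and C6-C5, a single bond joining C5 to C8, and C1 at the other end, bearing H1. In both reactions, H1-C7 forms and H1-C1 breaks. C1-C6 rises to a double bond, C5-C8 rises to a double bond, C6-C5 drops to a single bond and C8-C7 drops to a single bond. The varied group stands directly on a reacting atom, the carbon that gives up H1. Each product carries that group on C1, now the end of a diene running through C6, C5 and C8, and C7 is a methylene carbon between this diene and the vinyl group.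

All barriers here are electronic energies in the gas phase; which barrier is the lower is said only for gaps over 1.0 kcal/mol; both levels use one set of geometries, optimised at B3LYP-D3(BJ)/def2-SVP; a barrier means, for both members, the height above the reactant at its lowest located minimum.

At B3LYP-D3(BJ)/def2-SVP, the tert-butoxy member has a barrier of 33.3 kcal/mol and the 3-furyl member one of 36.4 kcal/mol, a gap of 3.1 kcal/mol with the tert-butoxy member as the lower.

The barriers at B3LYP-D3(BJ)/def2-TZVP are 34.8 kcal/mol for the tert-butoxy member and 38.0 kcal/mol for the 3-furyl member, a gap of 3.2 kcal/mol with the tert-butoxy member as the lower.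

With the change of level the tert-butoxy member's barrier moves by +1.5 kcal/mol and the 3-furyl member's by +1.6 kcal/mol: the gap (the 3-furyl member's barrier less the tert-butoxy member's) goes from +3.1 kcal/mol to +3.2 kcal/mol and so moves by 0.1 kcal/mol.

With 243 pairs of 139 reactions of this class counted, the same change of level moves a barrier by 1.5 kcal/mol in the median and a pair's gap by 0.2 kcal/mol, sizes without sign; eight of ten gaps move by 0.4 kcal/mol or less; taken over the 113 pairs whose gap is called at B3LYP-D3(BJ)/def2-SVP: the same order at B3LYP-D3(BJ)/def2-TZVP in 102, the other order in none, too close to call in 11; this pair is one of those counted.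

With a further pair of the class in view, what the gap is at B3LYP-D3(BJ)/def2-SVP serves as the estimate at B3LYP-D3(BJ)/def2-TZVP, and eight of ten stay within 0.4 kcal/mol of that; a single barrier is another matter: its median move, 1.5 kcal/mol, is at least twice the gap's, 0.2 kcal/mol; these numbers are on the change of level alone, not on how true either level is.

The gap of this pair moves by 0.1 kcal/mol, which lies within the 0.4 kcal/mol that covers eight cases of ten; the pair's order holds: the tert-butoxy member has the lower barrier at B3LYP-D3(BJ)/def2-SVP and at B3LYP-D3(BJ)/def2-TZVP.

How often such an estimate holds was counted on some computed cases of the class; for further cases it may hold less often.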